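`C1CC1/[CH:1]=[CH:4]/[O:6][CH2:9][CH:5]=[CH2:3]`

Two bonds decide this step: C1-C3 forms and O6-C9 breaks. In `C1CC1/[CH:1]=[CH:4]/[O:6][CH2:9][CH:5]=[CH2:3]` the oxygen O6 links the methylene carbon C9 of an allyl group to C4 of an enol ether, and C1 carries a cyclopropyl ring. The terminal carbon C3 stands at the open end of the allyl group. When it binds to C1, C9 is released from oxygen. The drawn structures show the rest of the change. C4-O6 rises to a double bond, the carbonyl group of the aldehyde `C1CC1[C@@H:1]([CH2:3][CH:5]=[CH2:9])[CH:4]=[O:6]`. C9-C5 rises to a double bond as well. C1-C4 drops to a single bond, and C5-C3 drops to a single bond. The cyclopropyl ring takes no part, and C1 becomes a stereocentre. At the saddle point the reacting atoms C1, C4, O6, C9, C5 and C3 form a ring of six atoms in a boat shape. The saddle point and the minima on both sides were optimised at B3LYP-D3(BJ)/def2-SVP in the gas phase; each other level enters as a single point on those structures.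

How high is the barrier of this step, and how does the number differ with the level named beside it? One convention applies throughout: barriers are counted from the reactant at its lowest located minimum; unless something else is named they are given in electronic energy, in the gas phase, at B3LYP-D3(BJ)/def2-SVP. With the three levels taken by name, the barrier in electronic energy above the reactant at its lowest located minimum in the gas phase, always with the saddle point and the minima on both sides as optimised at B3LYP-D3(BJ)/def2-SVP, comes to 29.6 kcal/mol at B3LYP-D3(BJ)/def2-SVP, 33.1 kcal/mol at B3LYP/def2-SVP and 37.2 kcal/mol at ωB97X-D/def2-SVP.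

What does the rearrangement release? The geometry's own level gives a reaction energy of -16.1 kcal/mol in electronic energy between the separate, relaxed molecules of the two sides at B3LYP-D3(BJ)/def2-SVP in the gas phase. Next comes a reaction energy of -13.1 kcal/mol in electronic energy between the separate, relaxed molecules of the two sides at B3LYP/def2-SVP//B3LYP-D3(BJ)/def2-SVP in the gas phase. The third level yields a reaction energy of -18.3 kcal/mol in electronic energy between the separate, relaxed molecules of the two sides at ωB97X-D/def2-SVP//B3LYP-D3(BJ)/def2-SVP in the gas phase.

The shifts against the geometry's own level come in the same order. Going from B3LYP-D3(BJ)/def2-SVP to B3LYP/def2-SVP//B3LYP-D3(BJ)/def2-SVP, in electronic energy in the gas phase, raises the barrier, counted from the reactant at its lowest located minimum, by 3.6 kcal/mol. Going from B3LYP-D3(BJ)/def2-SVP to ωB97X-D/def2-SVP//B3LYP-D3(BJ)/def2-SVP, in electronic energy in the gas phase, raises the barrier, counted from the reactant at its lowest located minimum, by 7.6 kcal/mol.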